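Seeing `[H]/N=[CH:1]\[C:4](=C)/[C:5](C)=[N:9]/O>>[H]/N=[CH:1]\[N:9](O)[C:5](C)=[C:4]=C`, the forecaster thought of a shift in which one carbon would travel across a three-atom frame. In the reactant, C1 is the imine carbon and is attached to C4, a vinylic carbon that bears a methylene end. C4 is joined to C5, which carries a methyl group and a double bond to N9, the oxime nitrogen with its hydroxyl group. Across the arrow, C4-C1 breaks and C1-N9 forms. C5-N9 drops to a single bond and C5-C4 rises to a double bond. The methylene end keeps its double bond to C4, so the product is an allene, and the imine carbon now sits on a nitrogen that still holds its hydroxyl group.

The forecaster reasoned that a concerted shift of this kind would be electronically disfavored. It argued that the migrating imine carbon could not easily invert. A bridged arrangement should then be needed to reach the transition state, with both partial bonds long. The forecaster thought that the lone pairs on the two nitrogens might offer some stabilization of that bridge. It expected little help from the methylene end or from the oxygen on N9. The forecaster judged that the hydroxyl group would make the new carbon-nitrogen bond less favorable electronically. The product was expected to give up the cross-conjugation of the reactant and to take on an allene. The forecaster concluded that the step would be distinctly endothermic, and it judged the barrier from these considerations. With the product expected to lie above the reactant, the transition state should resemble the product. The forecaster reasoned that the carbon-carbon bond would be strongly stretched at that point. It expected the forming carbon-nitrogen bond to be already fairly advanced and somewhat shorter than the breaking one. The forecaster concluded that the transition state would be late.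

The energies come first, and energies are given in electronic energy at ωB97M-V/def2-TZVP//B3LYP-D3(BJ)/def2-SVP in the gas phase, unless something else is named, and a barrier is counted from the minimum at the reactant end of the path. Between the two structures the calculation places a 27.3 kcal/mol reaction energy in electronic energy between the minima at the two ends of the path at ωB97M-V/def2-TZVP//B3LYP-D3(BJ)/def2-SVP in the gas phase. The climb comes out as a barrier in electronic energy above the minimum at the reactant end of the path at ωB97M-V/def2-TZVP//B3LYP-D3(BJ)/def2-SVP in the gas phase that comes to 77.3 kcal/mol, and the blind forecast of 48.0 kcal/mol for the barrier in electronic energy above the minimum at the reactant end of the path at ωB97M-V/def2-TZVP//B3LYP-D3(BJ)/def2-SVP in the gas phase came out 29.3 kcal/mol too low.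

Attention now moves to the bond that breaks. The optimised structures have C4-C1 measuring 1.50 Å at the reactant end of the path. The same bond appears with C4-C1 measuring 1.92 Å at the transition state. The forecast of 2.20 Å for C4-C1 came out 0.28 Å too long. For the new bond, the optimised geometry has C1-N9 measuring 1.65 Å; the forecast of 2.02 Å for C1-N9 came out 0.37 Å too long. Next comes C1-N9 measuring 1.39 Å at the product end of the path.

The motion across the saddle point has a single imaginary frequency of 610i cm-1. Within that motion, C1-N9 makes up 24% of the stretching of the two forming and breaking bonds in the imaginary mode, and C4-C1 makes up 76% of the stretching of the two forming and breaking bonds in the imaginary mode.

The electronic description comes next, and charges are IAO charges and bond orders are Wiberg bond orders in the IAO basis, at B3LYP-D3(BJ)/def2-SVP. The bonds that form and break show a C1-N9 bond order of 0.68 at the transition state and a C4-C1 bond order of 0.49. The two bonds of the frame show a C5-C4 bond order of 1.38 and a C5-N9 bond order of 1.36. The migrating carbon carries 0.04 e on C1 at the reactant end of the path and 0.09 e on C1 at the transition state. The carbon it leaves carries -0.03 e on C4 at the reactant end of the path and -0.10 e on C4 at the transition state. The nitrogen it reaches carries -0.12 e on N9 at the reactant end of the path and -0.01 e on N9 at the transition state.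

How far have the bonds come? Along the path the bonds change in one stage. C1-N9 has made 62% of its change in bond order at the transition state, and C4-C1 has made 52% of its change in bond order. On average the two forming and breaking bonds stand at 57% of their change in bond order, with a synchronicity of 0.92 at the transition state. As to the look of the saddle point, the blind forecast that the transition state would be late does not hold: this is a central transition state.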